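The question is how high the barrier of `Br/[CH:2]=[CH:6]/[CH:3]=[CH2:1].Fc1cccc(C[CH:8]=[O:7])c1>>Fc1cccc(C[C@H:8]2[C@H:2](Br)[CH:6]=[CH:3][CH2:1][O:7]2)c1` lies, how long the two new bonds are at the transition state, and where on the path that transition state sits.

The forecaster saw the structures, the bonds that change, the level, the medium and what was asked; it saw no number of the calculation. As drawn, from left to right, this step is a hetero-Diels-Alder reaction of a diene with a heterodienophile. Partner A is `[CH2:1]=[CH:3]/[CH:6]=[CH:2]/Br`, which bears C1, C2, C3 and C6, and partner B is `[O:7]=[CH:8]Cc1cccc(F)c1`, which bears O7 and C8. Bromine sits on C2, and C8 is the aldehyde carbon that bears the fluorobenzyl group. C2-C8 and C1-O7 form, and a six-membered ring of O7, C8, C2, C6, C3 and C1 closes. C6-C3 rises to a double bond, while C2-C6, C3-C1 and C8-O7 drop to single bonds.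

The forecaster reasoned that the carbonyl was polarised and the diene electron-rich. With C8 as the electrophilic end, the carbon-carbon bond should be well advanced at the transition state, and the carbon-oxygen bond should lag. The forecaster thought that the bromine on C2 would soften this picture only a little. The forecaster reasoned that the aldehyde was an ordinary one with no acid to polarise it further, and that the partners were poorly matched. The forecaster expected that mismatch to raise the barrier. It reasoned that an unactivated aldehyde would react with only moderate exothermicity, and it concluded that the transition state would be central.

Now the calculation. The path has a single stage. The transition state is exo, and its reacting atoms form a ring of six atoms. Its optimised structure has a C2-C8 distance of 2.10 Å at the transition state. The forecast of 2.05 Å for C2-C8 turned out 0.05 Å too short, which counts as a hit. On the oxygen side, the same structure has a C1-O7 distance of 1.99 Å. The forecast of 2.35 Å for C1-O7 turned out 0.36 Å too long. For comparison, the finished ring has a C2-C8 distance of 1.54 Å at the product end of the path and a C1-O7 distance of 1.41 Å.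

How far have the bonds come at this point? For this question, the bond orders are of Wiberg's kind, in the IAO basis, at B3LYP-D3(BJ)/def2-SVP. The two forming bonds show a C2-C8 bond order of 0.44 at the transition state and a C1-O7 bond order of 0.38. The four-carbon chain of the diene shows a C2-C6 bond order of 1.40, a C6-C3 bond order of 1.43 and a C3-C1 bond order of 1.44. The old carbonyl shows a C8-O7 bond order of 1.45. C2-C8 stands at 44% of its change in bond order, and C1-O7 stands at 39% of its change in bond order. On average the two forming bonds stand at 42% of their change in bond order, and the saddle point has a synchronicity of 0.93 at the transition state. The blind forecast that the transition state would be central holds: the saddle point is central.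

The energies come next, beginning with what the climb is made of. What follows is electronic energy at ωB97M-V/def2-TZVP on geometries from B3LYP-D3(BJ)/def2-SVP in the gas phase, with each barrier counted from the separated molecules, wherever nothing else is named. For the frontier orbitals of the separate partners, the gap from the HOMO of partner A to the LUMO of partner B at B3LYP-D3(BJ)/def2-SVP, 5.5 eV, and the gap from the HOMO of partner B to the LUMO of partner A at B3LYP-D3(BJ)/def2-SVP, 5.5 eV, are about the same. Bending the two molecules into their saddle-point shapes has its price, and the electronic distortion energy of partner A at B3LYP-D3(BJ)/def2-SVP in the gas phase, 27.0 kcal/mol, is larger than that of partner B, 13.2 kcal/mol. The two distorted partners then meet with an electronic interaction energy of -23.3 kcal/mol between the two distorted partners at the transition state at B3LYP-D3(BJ)/def2-SVP in the gas phase. The 27.0 kcal/mol of electronic energy to distort partner A, the 13.2 kcal/mol of electronic energy to distort partner B and the electronic interaction energy of -23.3 kcal/mol between them add up to the barrier of 16.9 kcal/mol in electronic energy above the separated molecules at B3LYP-D3(BJ)/def2-SVP in the gas phase. Across the whole step the calculation finds a reaction energy of -31.3 kcal/mol between the separate, relaxed molecules of the two sides, in electronic energy at ωB97M-V/def2-TZVP//B3LYP-D3(BJ)/def2-SVP in the gas phase. The last figure is the climb itself, and here the computed path has a barrier that comes to 23.6 kcal/mol above the separated molecules, in electronic energy at ωB97M-V/def2-TZVP//B3LYP-D3(BJ)/def2-SVP in the gas phase. The blind forecast of 30.0 kcal/mol for the barrier in electronic energy above the separated molecules at ωB97M-V/def2-TZVP//B3LYP-D3(BJ)/def2-SVP in the gas phase turned out 6.4 kcal/mol too high.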